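Question: for the reaction `[H]/[N:6]=[C:7](\C)O.C[CH2:5][NH:3][NH2:1]>>C[C:7](O)([NH2:6])[CH2:5]C.[H]/[N:1]=[N:3]/[H]`, how high is the barrier, how long are C5-C7 and N1-H1 at the saddle point, and where between the two sides does the transition state stand?

The forecaster thought at once of a group transfer around a ring of six reacting atoms. In the drawn structures the reactants are `[H]/[N:6]=[C:7](\C)O` and `C[CH2:5][NH:3][NH2:1]`, and the products are `C[CH2:5][C:7](C)([NH2:6])O` and `[H]/[N:1]=[N:3]/[H]`. C5-C7 forms and H1-N6 forms. C5-N3 breaks and N1-H1 breaks.

The forecaster reasoned that handing a saturated carbon from one centre to another should be costly. It reasoned that C5 would have to be partly bonded to N3 and to C7 at once, and that the overlap there would be poor. The forecaster argued that the balance of bonds should add to the cost, since the carbon-nitrogen pi bond of the first reactant was thought to be stabilised by the lone pair of its hydroxyl group. The forecaster judged the diazene product to be rich in energy and the nitrogen-nitrogen pi bond gained to be weak. It reasoned further that the hydroxyl group should make C7 a poorer electrophile, and that C5 would have no group to activate it. From all this the forecaster expected a high barrier.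

On geometry, the forecaster assumed that a moving alkyl carbon would keep long partial bonds to both partners, and it expected C5-C7 to be long at the saddle point. The forecaster pictured the hydrogen transfer between the two nitrogens as the easy part. It reasoned that N6 should be basic and that N1 would become more acidic as diazene character grew. H1 was expected to sit roughly in the middle between N1 and N6, with N1-H1 stretched accordingly. The forecaster concluded that the transition state should be central, since both bond changes would be partly advanced.

The RGD1 data set reports no path followed from this saddle point at a DFT level; it assigned the saddle point to this reaction with a trained classifier. The saddle point and the energies are the set's: electronic energies at B3LYP-D3/TZVP in the gas phase, each side as the set optimised it, each molecule on its own. Ours, at B3LYP-D3(BJ)/def2-SVP on the set's geometries, are the bond orders (Wiberg, IAO basis) and the IAO charges.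

The answer begins with the carbon transfer. The optimised saddle point has C5-C7 measuring 2.57 Å at the transition state, beside C5-N3 measuring 2.27 Å. On the length of the new carbon-carbon contact: the forecast of 2.20 Å for C5-C7 was 0.37 Å too short. In bond orders the same two contacts appear as C5-C7 with a bond order of 0.30 and C5-N3 with a bond order of 0.36.

Next comes the hydrogen. The computed geometry places H1 between its two nitrogens with H1-N6 measuring 1.12 Å and N1-H1 measuring 1.52 Å. The forecast of 1.25 Å for N1-H1 was 0.27 Å too short. For the two bonds to H1 the bond orders are H1-N6 with a bond order of 0.63 and N1-H1 with a bond order of 0.27. The two bonds that only change their order complete the ring: N3-N1 with a bond order of 1.59 and C7-N6 with a bond order of 1.35.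

How far has each bond come? For the two forming bonds, C5-C7 has made 32% of its change in bond order, and H1-N6 has made 69% of its change in bond order. For the two breaking bonds, C5-N3 has made 64% of its change in bond order, and N1-H1 has made 70% of its change in bond order. Within this one picture, at the transition state, C5-N3 is further along than C5-C7. As a single figure for the ring, on average the four forming and breaking bonds stand at 59% of their change in bond order at the transition state. Regarding the position of the saddle point between the two sides, the blind forecast that the transition state would be central holds: this is a central transition state.

The energies come last. Between reactants and products the calculation gives a reaction energy of 16.8 kcal/mol. For the back reaction there is a reverse barrier of 60.3 kcal/mol above the separate products. In the forward direction the saddle point stands as a 77.0 kcal/mol barrier above the separate reactants. As to that height, the blind forecast of 70.0 kcal/mol for the barrier was 7.0 kcal/mol too low.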